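The structures as drawn fix the starting point. Partner A is `[N-:4]=[N+:8]=[CH:9]c1ccc(Cl)cc1`, which bears N4, N8 and C9, and partner B is `[CH:6]#[C:2]C(C)=O`, which bears C2 and C6. In partner A, `Clc1ccc([CH:9]=[N+:8]=[N-:4])cc1`, the carbon C9 carries one hydrogen and the para-chlorophenyl ring and is joined to N8, which in turn is joined to the terminal N4; N8 is drawn with a positive and N4 with a negative formal charge. In partner B, `CC(=O)[C:2]#[CH:6]`, C2 bears the acetyl group, while C6 is the terminal alkyne carbon with only a hydrogen. The product `CC(=O)[C:2]1=[CH:6][C@@H:9](c2ccc(Cl)cc2)[N:8]=[N:4]1` is a ring of five atoms. To reach it, C9-C6 forms and N4-C2 forms, the triple bond C6-C2 drops to a double bond, and the double bond C9-N8 drops to a single bond.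

What would one make of this from the structures alone? The forecaster reasoned, mistakenly, that the acetyl group should make C2 the electron-poor end of the alkyne, when that end is in fact the far carbon, C6. It reasoned that negative charge developing at C2 would be spread into the carbonyl group, so that closing the bond to nitrogen should pay back only slowly. The forecaster pictured C6 as the open end of the alkyne with the largest orbital coefficient, so the carbon-carbon contact was expected to be the tighter of the two. For the barrier, the forecaster judged the two partners to be reactive, and it thought that the chlorine would dampen partner A only slightly.

The geometry of the saddle point comes next. The reacting atoms form a ring of five atoms there, and the optimised structure has lengths of 2.13 Å for C9-C6 and 2.45 Å for N4-C2 at the transition state. On the carbon-carbon contact, the forecast of 2.20 Å for C9-C6 was 0.07 Å too long, which counts as a hit. The forecast of 2.45 Å for N4-C2 was exactly right, which counts as a hit.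

How far has each bond come? Throughout, charges are IAO charges and bond orders are Wiberg bond orders in the IAO basis, at B3LYP-D3(BJ)/def2-SVP. In these terms C9-C6 has made 34% of its change in bond order at the transition state, and N4-C2 has made 18% of its change in bond order. Regarding the relative progress, the blind forecast that C9-C6 would be further along than N4-C2 at the transition state holds: at the transition state, N4-C2 is less advanced than C9-C6. The sequence over the whole path is the same question asked differently: along the path C9-C6 changes before N4-C2, and along the path the bonds change in one stage. As to its place between the two ends, the saddle point is early.

Which partner gives electrons? In the calculation, partner A has given up 0.17 e of charge at the transition state.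

Only now the energies, with the convention stated once: energies are given in electronic energy with zero-point energy at ωB97M-V/def2-TZVP//B3LYP-D3(BJ)/def2-SVP in the gas phase, unless something else is named, and a barrier is counted from the separated molecules. The climb comes out as a barrier of 12.0 kcal/mol in electronic energy with zero-point energy above the separated molecules at ωB97M-V/def2-TZVP//B3LYP-D3(BJ)/def2-SVP in the gas phase. The step ends with a reaction energy in electronic energy with zero-point energy between the separate, relaxed molecules of the two sides at ωB97M-V/def2-TZVP//B3LYP-D3(BJ)/def2-SVP in the gas phase that comes to -51.8 kcal/mol. Set against the computed height, the blind forecast of 12.0 kcal/mol for the barrier in electronic energy with zero-point energy above the separated molecules at ωB97M-V/def2-TZVP//B3LYP-D3(BJ)/def2-SVP in the gas phase was exactly right, which counts as a hit.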